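`c1c2cc(ccc2o[c:5](=[O:9])[c:3]1[C:6]([NH:7][c:2]1[cH:1]cc(C(=O)O)cc1)=[O:4])OC`

Start with the groups on either side of C6-N7. C6 carries O4 and, through C3, the coumarin ring, while N7 carries H7 and, through C2, the carboxyphenyl ring. C5, next to C3, holds O9, and C1 stands next to C2 on the aryl ring. You asked what it costs to turn this amide over, and here is the molecule: `c1c2cc(ccc2o[c:5](=[O:9])[c:3]1[C:6]([NH:7][c:2]1[cH:1]cc(C(=O)O)cc1)=[O:4])OC`

No bond forms or breaks: this is a rotation about the bond from carbon to nitrogen of an N-aryl amide. The moving part is C6-N7, and the atoms named above are the ones to watch. OrbMol v2 (a neural network potential) yielded both geometries and energies.

The forecaster had the drawing, the type of step and a note on the start, and no number. It took the start for the usual arrangement of a secondary anilide, with C2 on the side of O4 and H7 reaching towards the coumarin ring, where H7 could hold a strong hydrogen bond to the lactone carbonyl O9 and lock the system flat, helped by a close contact between the hydrogen on C1 and O4. Turning about C6-N7, it reasoned, broke the amide resonance and that hydrogen bond together. It judged that the electron-poor carboxyphenyl group competed for the nitrogen lone pair while the electron-poor acyl side pushed the other way, and it began from the cost of an ordinary anilide and added a charge for the lost hydrogen bond, only partly offset by relief elsewhere. At the end it pictured H7 beside O4 and the aryl ring pushed against the coumarin, with both rings forced out of plane and the carbonyls out of their favourable arrangement. It therefore placed the end well above the start, adding the intrinsic cost of that form to the lost hydrogen bond. At the transition state it saw a pyramidal nitrogen whose lone pair was decoupled from C6, and it stretched C6-N7 accordingly.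

Now the calculation. The scale is gas-phase electronic energy, from the first minimum. It finds a saddle point 19.4 kcal/mol above the start. The barrier is that of one initial conformer. On the barrier the forecaster gave 20.0 kcal/mol, which is 0.6 kcal/mol too high. The end lies 9.6 kcal/mol above the start. On end minus start the forecaster gave 9.0 kcal/mol, which is 0.6 kcal/mol too low. The profile also holds a barrier of 9.8 kcal/mol for the way back. OrbMol v2 aims to copy ωB97M-V/def2-TZVPD.

Follow the atoms along the path. C2 and H7 trade places: C2 is on the side of O4 in the form it leaves, H7 in the form it reaches. The torsion angle O4-C6-N7-H7 runs from about 180° in the form it leaves to 112° in the transition structure and to about 10° in the form it reaches. The torsion angle O4-C6-N7-C2 moves from about 0° through -121° at the transition state to about -170°. At the saddle point both groups on N7 lean away from O4, one on each face of the carbonyl plane. C6-N7 is 1.36 Å in the form it leaves, 1.43 Å at the saddle point and 1.37 Å in the form it reaches. For the axis at the saddle point the guess, 1.43 Å, equals what was computed. In the form it leaves the sum of the three bond angles at N7 is 360°, at the saddle point about 335°, in the form it reaches 360°. Over at the lactone carbonyl, the distance H7···O9 stands at 2.3 Å in the transition state, against 1.9 Å in the form it leaves and 3.8 Å in the form it reaches. At the coumarin end, C3-C6 turns as well on the way. At the saddle point the departure from flat about C3-C6 comes to about 30°; it is about 0° in the form it leaves and about 50° in the form it reaches. Across N7, the group joined through N7-C2 turns as well. The departure from flat about N7-C2 is about 0° in the form it leaves, about 40° in the transition state and about 40° in the form it reaches. Only one of the two ways over the top was calculated.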